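Read from the structures alone, the step has a methyl ester group on one reacting carbon and a pyridine ring on another: `COC(=O)[c:1]1[n:4][n:2][cH:9][n:5][n:8]1.c1ccc([C:6]#[CH:3])nc1>>COC(=O)[C@:1]12[N:4]=[N:2][C@H:9]([N:5]=[N:8]1)[CH:3]=[C:6]2c1ccccn1`. The step drawn here, read from left to right, is a Diels-Alder reaction of an azine with an alkyne. The azine `COC(=O)[c:1]1[n:4][n:2][cH:9][n:5][n:8]1` is a six-membered ring of four nitrogen atoms and two carbon atoms, in the sequence C1, N4, N2, C9, N5, N8. Its two carbon atoms stand opposite each other in that ring: C1 bears the methyl ester group through the carbonyl carbon, and C9 bears a hydrogen atom. Each of them has two ring nitrogen neighbours, N4 and N8 at C1, N2 and N5 at C9. The alkyne `[CH:3]#[C:6]c1ccccn1` is terminal: C3 bears a hydrogen atom, and C6 bears the pyridine ring, attached at the ring carbon adjacent to the pyridine nitrogen. Two bonds form, C1-C6 and C9-C3; the carbon with the ester group pairs with the carbon with the pyridine ring, and the two carbons with hydrogen atoms pair with each other. In the product `COC(=O)[C@:1]12[N:8]=[N:5][C@H:9]([CH:3]=[C:6]1c1ccccn1)[N:2]=[N:4]2`, C1 and C9 are the two ends of a bicyclic skeleton, linked by three bridges of two atoms each: N4 and N2, N8 and N5, C6 and C3. Each of C1-N4, C1-N8, N2-C9 and N5-C9 drops to a single bond. Each of N4-N2 and N8-N5 rises to a double bond. C6-C3, a triple bond in the alkyne, is drawn as a double bond in the product. Every structure stays as optimised in the gas phase; a solvent model changes the energy alone; barriers are told in electronic energy, at B3LYP-D3(BJ)/def2-SVP; the zero of every barrier is the separated molecules. For this step a barrier of 8.4 kcal/mol in a conductor-like polarizable continuum model of acetonitrile stands beside one of 10.1 kcal/mol in the SMD (solvation model based on density) continuum model of acetonitrile; the shift with the change of model is +1.7 kcal/mol. In the class as counted, 57 steps, a median shift of +2.0 kcal/mol is found, and a span of +1.4 kcal/mol to +2.5 kcal/mol for eight of ten; this step, itself counted, lies within that span. With a further step of the class in view, its barrier in the conductor-like model of acetonitrile plus 2.0 kcal/mol stands for the one in the SMD model of acetonitrile, the margin being 0.6 kcal/mol, the farthest that the span runs from its median; the margin is as wide as the shift scatters in the class and says nothing of a model's accuracy. With this step's own numbers the rule reads 8.4 kcal/mol plus 2.0 kcal/mol, or 10.4 kcal/mol; the barrier computed in the SMD model of acetonitrile is 10.1 kcal/mol, and that leaves 0.3 kcal/mol, inside the margin; the barrier in the conductor-like model of acetonitrile, left as it is, lies 1.7 kcal/mol from the value computed in the SMD model of acetonitrile.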